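The forecaster in this case could see the two structures, the bonds that change, the level, the medium and what was asked; it could see no number of the calculation, neither an energy nor a distance. The step as drawn is `C=C[N:3]=[N+:9]=[N-:5].C[C:6](C)=[CH:7]C1CCC1>>C=C[N:3]1[N:9]=[N:5][C@@H:7](C2CCC2)[C:6]1(C)C`. As drawn, from left to right, this step is a 1,3-dipolar cycloaddition of an azide to an alkene. Partner A is `C=C[N:3]=[N+:9]=[N-:5]`, which bears N3, N5 and N9, and partner B is `C[C:6](C)=[CH:7]C1CCC1`, which bears C6 and C7.

Read from the drawing, N3 carries the vinyl group and N5 is the terminal nitrogen of the azide, with N9 between them. C6 bears two methyl groups, and C7 bears one hydrogen and the cyclobutyl ring. Two bonds form, N3-C6 and N5-C7, and they close a ring of five atoms from N3, N9, N5, C7 and C6. The bond C6-C7, double in partner B, drops to a single bond, and so does N3-N9, drawn double in partner A.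

From these structures the forecaster expected the two new bonds to be distinctly unequal at the transition state. The forecaster reasoned that N5-C7 would be the shorter bond, since the polarization of the reacting pair should favour that end. It reasoned that N3-C6 would be the longer one, since the internal nitrogen should be less ready to pyramidalize with the vinyl group conjugated to it. Both distances were expected to stay removed from the bond lengths of the finished ring, so the forecaster judged the transition state to be early.

On the barrier, the forecaster reasoned that the vinyl group should slightly stabilize the dipole. It reasoned that the two methyl groups and the cyclobutyl ring should add a cost. It thought the electron-rich alkene would compensate for some of that. From these terms the forecaster inferred a single figure for the electronic barrier.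

The height of the climb is the place to begin. Unless something else is named, barriers are counted from the separated molecules and given in electronic energy, in the gas phase, at ωB97M-V/def2-TZVP//B3LYP-D3(BJ)/def2-SVP. The calculation gives a barrier that comes to 20.0 kcal/mol in electronic energy above the separated molecules at ωB97M-V/def2-TZVP//B3LYP-D3(BJ)/def2-SVP in the gas phase. The blind forecast of 23.0 kcal/mol for the barrier in electronic energy above the separated molecules at ωB97M-V/def2-TZVP//B3LYP-D3(BJ)/def2-SVP in the gas phase was 3.0 kcal/mol too high. Across the whole step the computed balance is a -32.6 kcal/mol reaction energy in electronic energy between the separate, relaxed molecules of the two sides at ωB97M-V/def2-TZVP//B3LYP-D3(BJ)/def2-SVP in the gas phase.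

The frontier orbitals of the separate molecules come next. Partner B offers the HOMO of partner B at -6.3 eV at B3LYP-D3(BJ)/def2-SVP, and partner A offers the LUMO of partner A at -1.1 eV at B3LYP-D3(BJ)/def2-SVP. The gap from the HOMO of partner B to the LUMO of partner A at B3LYP-D3(BJ)/def2-SVP, 5.2 eV, is smaller than the gap from the HOMO of partner A to the LUMO of partner B at B3LYP-D3(BJ)/def2-SVP, 7.2 eV.

Then there is the geometry of the two forming bonds. The optimised structure has N3-C6 at 2.23 Å at the transition state. The forecast of 2.32 Å for N3-C6 was 0.09 Å too long, which counts as a hit. At the other end of the azide the transition state shows N5-C7 at 2.12 Å. The forecast of 2.06 Å for N5-C7 was 0.06 Å too short, which counts as a hit. The path closes on N3-C6 at 1.48 Å at the product end of the path and N5-C7 at 1.49 Å.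

The electronic description of the reacting atoms needs its own convention. The charges are IAO charges and the bond orders are of Wiberg's kind, in the IAO basis, at B3LYP-D3(BJ)/def2-SVP. The nitrogen bearing the vinyl group has a charge of -0.26 e on N3 at the reactant end of the path and a charge of -0.20 e on N3 at the transition state. The terminal nitrogen has a charge of -0.15 e on N5 at the reactant end of the path and a charge of -0.16 e on N5 at the transition state. On the alkene, the carbon with the two methyl groups has a charge of 0.03 e on C6 at the reactant end of the path and a charge of 0.09 e on C6 at the transition state, and the carbon with the cyclobutyl ring has a charge of -0.17 e on C7 at the reactant end of the path and a charge of -0.14 e on C7 at the transition state.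

The two forming bonds show N3-C6 with a bond order of 0.26 and N5-C7 with a bond order of 0.37. The bonds inherited from the two molecules show N3-N9 with a bond order of 1.38, C6-C7 with a bond order of 1.48 and N9-N5 with a bond order of 2.07. Along the path the bonds change in one stage.

How far the ring closure has come is the remaining question. N3-C6 has made 28% of its change in bond order at the transition state, and N5-C7 has made 37% of its change in bond order. On average the two forming bonds stand at 33% of their change in bond order. The blind forecast that the transition state would be early holds: this is an early transition state.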